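How high is the barrier of this step, and what number does each level of theory give for it?

Start with the bonds, reading them off the reaction `CC(C)(C)[C@H:1]([CH:5]=[CH2:7])[N+:4](C)(C)[O-:8]>>CC(C)(C)/[CH:1]=[CH:5]\[CH2:7][O:8][N:4](C)C`: C7-O8 has to form and C1-N4 has to break. The step drawn here, read from left to right, is a [2,3]-Meisenheimer rearrangement of an allylic amine oxide.

Take the left side slowly. C1 carries the tert-butyl group, a hydrogen and N4, and it is joined to C5, which is doubly bonded to the end carbon C7. N4 bears two methyl groups and a formal positive charge, and O8 is bonded to N4 with a formal negative charge. On the right side both charges are gone, and O8 stands between N4 and C7. C5-C1 rises to a double bond, and C7-C5 drops to a single bond. The nitrogen and the oxygen stay bonded to each other on both sides.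

Two questions are now open. How high does the saddle point between these structures lie, and what energy separates the two ends? The saddle point and the minima on both sides were optimised at B3LYP-D3(BJ)/def2-SVP in the gas phase, and every other level here is a single point on those structures.

Unless the sentence names something else, read every energy as electronic energy at B3LYP-D3(BJ)/def2-SVP in the gas phase and every barrier as measured from the reactant at its lowest located minimum. The calculation gives a barrier that comes to 16.2 kcal/mol above the reactant at its lowest located minimum, in electronic energy at B3LYP-D3(BJ)/def2-SVP in the gas phase. The step as a whole comes out with a reaction energy that comes to -19.0 kcal/mol between the reactant and the product, each at its lowest located minimum, in electronic energy at B3LYP-D3(BJ)/def2-SVP in the gas phase.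

Now keep the structures and the functional, and change the basis set. What does B3LYP-D3(BJ)/6-31G(d) give? Its single points yield a barrier that comes to 17.4 kcal/mol above the reactant at its lowest located minimum, in electronic energy at B3LYP-D3(BJ)/6-31G(d)//B3LYP-D3(BJ)/def2-SVP in the gas phase. For the whole step they yield a reaction energy that comes to -18.1 kcal/mol between the reactant and the product, each at its lowest located minimum, in electronic energy at B3LYP-D3(BJ)/6-31G(d)//B3LYP-D3(BJ)/def2-SVP in the gas phase. From B3LYP-D3(BJ)/def2-SVP to B3LYP-D3(BJ)/6-31G(d)//B3LYP-D3(BJ)/def2-SVP the barrier, counted from the reactant at its lowest located minimum, rises by 1.2 kcal/mol; both barriers are in electronic energy in the gas phase.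

Next comes another functional on the same structures. What does M06-2X/6-31G(d) give? Its single points come to a barrier that comes to 27.8 kcal/mol above the reactant at its lowest located minimum, in electronic energy at M06-2X/6-31G(d)//B3LYP-D3(BJ)/def2-SVP in the gas phase. The two ends of the step are separated by a reaction energy that comes to -17.9 kcal/mol between the reactant and the product, each at its lowest located minimum, in electronic energy at M06-2X/6-31G(d)//B3LYP-D3(BJ)/def2-SVP in the gas phase. From B3LYP-D3(BJ)/def2-SVP to M06-2X/6-31G(d)//B3LYP-D3(BJ)/def2-SVP the barrier, counted from the reactant at its lowest located minimum, rises by 11.6 kcal/mol; both barriers are in electronic energy in the gas phase.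

One further level remains, and the structures are still those from the optimisation. Here the saddle point stands at a barrier that comes to 22.9 kcal/mol above the reactant at its lowest located minimum, in electronic energy at ωB97X-D/def2-SVP//B3LYP-D3(BJ)/def2-SVP in the gas phase. The ends of the step are separated by a reaction energy that comes to -19.6 kcal/mol between the reactant and the product, each at its lowest located minimum, in electronic energy at ωB97X-D/def2-SVP//B3LYP-D3(BJ)/def2-SVP in the gas phase. From B3LYP-D3(BJ)/def2-SVP to ωB97X-D/def2-SVP//B3LYP-D3(BJ)/def2-SVP the barrier, counted from the reactant at its lowest located minimum, rises by 6.7 kcal/mol; both barriers are in electronic energy in the gas phase.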